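I start with the drawing: `Br[c:9]1o[cH:7][cH:2][cH:5]1.FC[CH:6]=[O:4]>>FC[C@H:6]1[C@H:7]2O[C@:9](Br)([CH:5]=[CH:2]2)[O:4]1`. The ring is the bromofuran `Br[c:9]1[cH:5][cH:2][cH:7]o1`, with bromine on C9. The partner here is the aldehyde `[O:4]=[CH:6]CF`. C6 is its carbonyl carbon and O4 its oxygen. Two bonds must form: C7-C6 and C9-O4. The carbonyl bond C6-O4 drops to a single bond. C2-C5 rises to a double bond. In the drawn product, C9 carries bromine and two oxygens. The reacting atoms make a ring of six atoms, and the path is exo in both members.

Now the one change. The fluoro member has fluorine on the carbon next to C6. The aldehyde of the 2-furyl member is `O=CCc1ccco1`, with a furan ring on that carbon. So the change sits next to an atom that gains a bond.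

The forecaster reasoned that the barrier would fall as the carbonyl became a better acceptor. The forecaster reasoned that fluorine would drain charge from C6 and O4. It thought that the furan ring would act only weakly on C6 through the methylene. The forecaster judged that the pull of fluorine would outweigh any help from contact between the two rings. The forecaster concluded that the fluoro member should have the lower barrier. It reasoned its way to a size for the gap as well.

I fix my frame: the setting, unless another is named: electronic energy, ωB97M-V/def2-TZVP//B3LYP-D3(BJ)/def2-SVP, the gas phase, with a barrier measured from the separated molecules. On the direction, the blind forecast that the fluoro member would have the lower barrier holds: the barrier in electronic energy above the separated molecules at ωB97M-V/def2-TZVP//B3LYP-D3(BJ)/def2-SVP in the gas phase for the 2-furyl member, 22.8 kcal/mol, is higher than that for the fluoro member, 20.7 kcal/mol. The blind forecast of 2.0 kcal/mol for the gap by which the fluoro member would lie below the other, both barriers taken in electronic energy above the separated molecules at ωB97M-V/def2-TZVP//B3LYP-D3(BJ)/def2-SVP in the gas phase, came out 0.1 kcal/mol too small, which counts as a hit. I commit to one figure for the pair: the barrier in electronic energy above the separated molecules at ωB97M-V/def2-TZVP//B3LYP-D3(BJ)/def2-SVP in the gas phase of the fluoro member lies 2.1 kcal/mol below that of the 2-furyl member.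

I now read each transition state. I settle the terms: the charges are IAO charges and the bond orders are of Wiberg's kind, in the IAO basis, at B3LYP-D3(BJ)/def2-SVP. C6 is my starting point. The bond it gains is C7-C6, and its partner bond is C9-O4. At the transition state of the fluoro member, C7-C6 is further along than C9-O4. Turning to the 2-furyl member, C7-C6 is further along than C9-O4 at the transition state of the 2-furyl member. Next I hold the two saddle points side by side: the two members are about the same in the mean share of their change in bond order that the two forming bonds have made, the charge on C7, the charge on C9, the charge on C6, the charge on O4 and the synchronicity, all at the transition state. Placing them on the path, the transition state is central in both members.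

Where does the step end? The reaction energy in electronic energy between the separate, relaxed molecules of the two sides at ωB97M-V/def2-TZVP//B3LYP-D3(BJ)/def2-SVP in the gas phase for the 2-furyl member, -3.1 kcal/mol, and that for the fluoro member, -3.5 kcal/mol, are about the same. I take a second look at the barriers: the barrier in electronic energy above the separated molecules at B3LYP-D3(BJ)/def2-SVP in the gas phase for the 2-furyl member, 21.1 kcal/mol, is higher than that for the fluoro member, 18.5 kcal/mol.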